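`[CH2:7]=[S+:6][O-:5].C/[CH:2]=[CH:1]\CO`

If the hydroxymethyl group on C1 is replaced by a 3-nitrophenyl group, what happens to the barrier of this ring closure, and what happens at each of the two forming bonds?

Let us begin with the two reactions as drawn. The hydroxymethyl member is `[CH2:7]=[S+:6][O-:5].C/[CH:2]=[CH:1]\CO>>C[C@@H:2]1[O:5][S:6][CH2:7][C@@H:1]1CO`, and the 3-nitrophenyl member is `[CH2:7]=[S+:6][O-:5].C/[CH:2]=[CH:1]\c1cccc([N+](=O)[O-])c1>>C[C@H:2]1[O:5][S:6][CH2:7][C@H:1]1c1cccc([N+](=O)[O-])c1`. The three-atom partner is the same in both: C7, S6 and O5 in a chain, with a formal plus charge on S6 and a formal minus charge on O5. Its two ends add across the alkene: C7-C1 forms, O5-C2 forms, and the product holds a ring of five atoms, O5, S6, C7, C1 and C2. The methyl group stands on C2 in both members. The one group that differs stands directly on C1, an atom that takes on a new bond. C2, the other alkene carbon, is its neighbour.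

Three things are open. Does the barrier change with this group, and in which direction? Does C7-C1, the bond at the changed carbon, look different at the transition state? And does O5-C2, one atom further off, look different too?

What follows is electronic energy at ωB97M-V/def2-TZVP on geometries from B3LYP-D3(BJ)/def2-SVP in the gas phase, with each barrier counted from the separated molecules, wherever nothing else is named. In the calculation, from the hydroxymethyl member to the 3-nitrophenyl member the barrier in electronic energy above the separated molecules at ωB97M-V/def2-TZVP//B3LYP-D3(BJ)/def2-SVP in the gas phase goes up by 2.7 kcal/mol, from 16.8 kcal/mol to 19.5 kcal/mol.

Both transition states are endo, and in each the reacting atoms form a ring of five atoms. We begin at the changed carbon, with C7-C1. In the optimised structures, C7-C1 at the transition state of the hydroxymethyl member, 2.18 Å, is shorter than that bond at the transition state of the 3-nitrophenyl member, 2.24 Å. Now the neighbouring carbon and its bond, O5-C2: O5-C2 at the transition state of the 3-nitrophenyl member, 2.18 Å, is shorter than that bond at the transition state of the hydroxymethyl member, 2.32 Å.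

The bond orders are of Wiberg's kind, in the IAO basis, at B3LYP-D3(BJ)/def2-SVP. How far has C7-C1 come in each member? Here the share of its change in bond order that C7-C1 has made at the transition state of the hydroxymethyl member, 39%, and that at the transition state of the 3-nitrophenyl member, 37%, are about the same. And O5-C2? For this bond, the share of its change in bond order that O5-C2 has made at the transition state of the hydroxymethyl member, 27%, is smaller than that at the transition state of the 3-nitrophenyl member, 33%. The two bonds can also be set beside each other within one member. At the transition state of the 3-nitrophenyl member, C7-C1 and O5-C2 are about equally far along. Where on the path do the saddle points stand? Computed for the pair, the transition state is early in both members.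

Where does each step end? The reaction energy in electronic energy between the separate, relaxed molecules of the two sides at ωB97M-V/def2-TZVP//B3LYP-D3(BJ)/def2-SVP in the gas phase for the 3-nitrophenyl member, -38.3 kcal/mol, is higher than that for the hydroxymethyl member, -39.5 kcal/mol. A second set of barriers comes with the geometries: the barrier in electronic energy above the separated molecules at B3LYP-D3(BJ)/def2-SVP in the gas phase for the hydroxymethyl member, 7.3 kcal/mol, is lower than that for the 3-nitrophenyl member, 8.4 kcal/mol.

Does the C7-C1 distance at the transition state go along with the barrier?

In this pair the lower barrier in electronic energy above the separated molecules at ωB97M-V/def2-TZVP//B3LYP-D3(BJ)/def2-SVP in the gas phase goes with the shorter C7-C1 distance at the transition state.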